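`CC(=O)N(C)[C:1]1=[CH:4][C:2](=O)[C:9]1(C)C`

What sits where on the ring: C1 carries a nitrogen, and that nitrogen bears one methyl group and one acetyl group. C4, joined to C1 by the ring double bond, carries a single hydrogen. C2 is the carbonyl carbon of the ring, flanked by C4 and C9. C9 carries two methyl groups and is joined to both C1 and C2. The ring as drawn has four atoms.

The step as drawn: `CC(=O)N(C)[C:1]1=[CH:4][C:2](=O)[C:9]1(C)C>>CC(=O)N(C)[C:1]([CH:4]=[C:2]=O)=[C:9](C)C`. The step drawn here, read from left to right, is an electrocyclic ring opening of a cyclobutenone to a vinylketene.

Now compare the two sides atom by atom. C2-C9 breaks. On the right, C2 sits between C4 and its oxygen, with a double bond on each side, so C2-C4 rises to a double bond. C1-C9 rises to a double bond, and C9 keeps its two methyl groups. C4-C1 drops to a single bond, and C1 keeps its nitrogen with the methyl and acetyl groups on it. C4 keeps its hydrogen. The ring is gone on the right, and the chain runs from C9 through C1, C4 and C2 to the oxygen.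

Time for numbers, so the conventions go down here. The level here is B3LYP-D3(BJ)/def2-SVP in the gas phase and the kind of energy electronic energy, save where another is named; a barrier is measured from the minimum at the reactant end of the path. Bond orders are Wiberg bond orders in the IAO basis and charges are IAO charges.

Along the path the bonds change in one stage. Start with C2-C9, the ring bond that breaks. 2% into the stretch of the path in which the bonds change, the electronic energy at B3LYP-D3(BJ)/def2-SVP in the gas phase stands at 11.1 kcal/mol above the minimum at the reactant end of the path; C2-C9 is 1.66 Å long (bond order 0.82).

Where in the stretch does C2-C9 reach the middle of its change? C2-C9 is half changed at 45% of the stretch of the path in which the bonds change.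

Where does the transition state lie? The transition state lies at 54% of that stretch.

And how high does the path climb to reach it? The climb comes out as a barrier above the minimum at the reactant end of the path, in electronic energy at B3LYP-D3(BJ)/def2-SVP in the gas phase that comes to 24.6 kcal/mol. Beside it stands a barrier above the minimum at the reactant end of the path, in electronic energy at ωB97M-V/def2-TZVP//B3LYP-D3(BJ)/def2-SVP in the gas phase that comes to 27.9 kcal/mol.

How far has the breaking bond C2-C9 got at the transition state? At the transition state the breaking bond stands at 63% of its change in bond order; under 40% counts as early and over 60% as late, so it is late; the per cent of the stretch measures something else, the place on the way.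

Back to C2-C9 in the ring. 54% into the stretch of the path in which the bonds change, the electronic energy at B3LYP-D3(BJ)/def2-SVP in the gas phase stands at 24.6 kcal/mol above the minimum at the reactant end of the path; C2-C9 is 2.15 Å long (bond order 0.36).

The path goes on beyond the point at 54% of that stretch: the energy there is still 22.8 kcal/mol above the minimum at the product end of the path. The calculation gives a reaction energy of 1.8 kcal/mol between the minima at the two ends of the path, in electronic energy at B3LYP-D3(BJ)/def2-SVP in the gas phase.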